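Let us begin at the reactant end of the path, with every bond still as drawn. The molecule is `C#CC(C)C(=C)C(C)C`, and with labels on the reacting atoms it reads `C=[C:4]([CH:6](C)[C:7]#[CH:9])[CH:5](C)C`. Find your way around it. C4 is the substituted carbon of a terminal alkene. On one side it carries C5, the central carbon of an isopropyl group, and C5 holds the hydrogen H5. On the other side it carries C6, which bears a methyl group and the alkyne carbon C7. C7 is triply bonded to C9, the terminal carbon of the alkyne.

Now look at the products, `[CH2:9]=[C:7]=[CH:6]C` and `C=[C:4]=[C:5](C)C`. What has to happen to get there? H5 changes its carbon: C5-H5 breaks and C9-H5 forms. The molecule comes apart in the middle: C4-C6 breaks. Around these events, C5-C4 rises to a double bond, C6-C7 rises to a double bond, and C9-C7 drops to a double bond. Count the atoms involved, going round: H5, C5, C4, C6, C7, C9 and back to H5. At the transition state the reacting atoms form a ring of six.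

That leaves you with questions that the drawing cannot answer. Where on the path does the transition state lie? Does the path run in a single stage? Which of the breaking bonds has come further at the top? And how high is the barrier?

Two conventions, then we walk. For the energies, the level is B3LYP-D3(BJ)/def2-SVP in the gas phase and the energies are given in electronic energy, unless something else is named; a barrier is counted from the minimum at the reactant end of the path. For the bonds, the bond orders are of Wiberg's kind, in the IAO basis and the charges are IAO charges.

Stop at a point on the way up and look at three things: the distance from H5 to C9, the hold of C5 on H5, and the link between the two fragments. In the calculation, 25% into the stretch of the path in which the bonds change, the electronic energy at B3LYP-D3(BJ)/def2-SVP in the gas phase stands at 37.7 kcal/mol above the minimum at the reactant end of the path; C9-H5 is 1.68 Å long (bond order 0.11), C5-H5 is 1.12 Å long (0.80), C4-C6 is 1.83 Å long (0.82).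

Where is the top? The computed path says that the transition state lies at 55% of the stretch of the path in which the bonds change. How does that place read in terms of the bonds? Judged by how far the bond changes have come, the transition state is late. And the shape of the path? The path has a single stage.

What of the hydrogen at the top? Here at the transition state, C5-H5 and C9-H5 are about equally far along. And the carbon-carbon link against the old bond to hydrogen? There, at the transition state, C4-C6 is less advanced than C5-H5.

Now go past the top and look at the same three bonds again, asking where H5 now belongs and how the two fragments stand to each other. The optimised path shows that 76% into the stretch of the path in which the bonds change, the electronic energy at B3LYP-D3(BJ)/def2-SVP in the gas phase stands at 54.7 kcal/mol above the minimum at the reactant end of the path; C9-H5 is 1.14 Å long (bond order 0.81), C5-H5 is 1.85 Å long (0.10), C4-C6 is 2.27 Å long (0.19).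

One question is still open: how high is the barrier? The path itself has a barrier in electronic energy above the minimum at the reactant end of the path at B3LYP-D3(BJ)/def2-SVP in the gas phase that comes to 59.2 kcal/mol. Single-point energies on the same geometries yield a barrier in electronic energy above the minimum at the reactant end of the path at ωB97M-V/def2-TZVP//B3LYP-D3(BJ)/def2-SVP in the gas phase that comes to 68.9 kcal/mol.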